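Which groups sit on or next to the reacting atoms, as drawn? The reaction shows them: `[CH:9]#[N+:6][CH2-:8].CC(=O)C1=CC(=O)[CH:3]=[CH:4]C1=O>>CC(=O)C1=CC(=O)[C@H:3]2[CH2:8][N:6]=[CH:9][C@H:4]2C1=O`. The step drawn here, read from left to right, is a 1,3-dipolar cycloaddition of a nitrile ylide to an alkene.

What is the smaller molecule? It is the unsubstituted nitrile ylide, a chain of three heavy atoms with N6 in the middle. N6 bears the formal positive charge and is joined to C9 by a triple bond. C8, a methylene end, bears the formal negative charge. C9 carries one hydrogen, and hydrogen is all that stands on either end of the chain.

What is the other molecule? It is a benzoquinone with an acetyl group: a six-membered ring with two ring carbonyl groups opposite each other and two carbon-carbon double bonds. One of these double bonds joins C3 and C4, and each of those atoms carries one hydrogen and is bonded to a ring carbonyl carbon. The carbonyl carbon next to C4 is in turn bonded to the ring carbon that bears the acetyl group. The carbonyl carbon next to C3 is in turn bonded to a ring carbon that bears a hydrogen.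

Which bonds change? C9-C4 forms and C8-C3 forms, so each end of the ylide takes one carbon of the double bond. C4-C3 drops to a single bond. The second ring double bond, both ring carbonyl groups and the acetyl group stand unchanged in the product.

What is new in the product? A five-membered ring of C3, C8, N6, C9 and C4 now shares the C4-C3 bond with the six-membered ring. C3 and C4 are new stereocentres, each with one hydrogen. C8 is a ring methylene group, C9 keeps its hydrogen and carries a double bond to N6, and the formal charges are gone.

On geometries from B3LYP-D3(BJ)/def2-SVP throughout: electronic energies in the gas phase, with barriers from the complex of the two partners. The two molecules first bind to a complex that lies 11.7 kcal/mol below them at B3LYP-D3(BJ)/def2-SVP; the saddle point lies above that complex and 6.6 kcal/mol below the separated molecules: hence the barriers here count from the complex. One caution: in a basis of this size each partner borrows the other's basis functions once the two are close, which lowers the complex and the transition state by a few kcal/mol against the separated molecules (basis-set superposition).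

From B3LYP-D3(BJ)/def2-SVP to ωB97M-V/def2-TZVP this step's barrier goes from 5.1 kcal/mol to 5.4 kcal/mol: by +0.3 kcal/mol. Its class, 193 steps computed alike, has a median of +1.3 kcal/mol for that change, with eight of ten from +0.5 kcal/mol to +1.9 kcal/mol: this step lies under the lower end of that span. In eight of ten or more of these steps the class's median, added to the barrier at B3LYP-D3(BJ)/def2-SVP, gave the barrier at ωB97M-V/def2-TZVP to within 0.8 kcal/mol: on a next step of the class computed alike allow for that much. This step's own sum, 6.4 kcal/mol, misses its barrier at ωB97M-V/def2-TZVP by 1.0 kcal/mol: more than the allowance; with nothing added the two barriers lie 0.3 kcal/mol apart; this step is itself among the 193 steps counted.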